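I start from the drawing: `C[C@@H:2]1[CH:9]=[C:1](C2CCCC2)[CH2:6][C:5](=O)[O:8]1>>C/[CH:2]=[CH:9]\[C:1](C1CCCC1)=[CH2:6].O=[C:5]=[O:8]`. C2 carries a methyl group and is bonded to the ring oxygen O8. C5 is the carbonyl carbon, with O8 on one side and the methylene C6 on the other. C1 carries the cyclopentyl group and is joined to C9 by the ring double bond. The ring has six atoms as drawn.

As drawn, from left to right, this step is a retro-hetero-Diels-Alder loss of carbon dioxide from a 3,6-dihydro-2-pyranone to a diene.

Now I mark what has to change. Two bonds break: C6-C5 and C2-O8. C5 leaves with O8 and the carbonyl oxygen as carbon dioxide. C6-C1 rises to a double bond. C9-C2 rises to a double bond. C1-C9 drops to a single bond. O8-C5 rises to a double bond. The cyclopentyl group stays on C1, and the methyl group stays on C2.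

That gives me one saddle point to think about, between this ring and the diene with carbon dioxide. The saddle point and the minima on both sides were optimised at B3LYP-D3(BJ)/def2-SVP in the gas phase. The levels B3LYP/6-31G(d) and PBE0-D3(BJ)/def2-SVP enter as single points on those geometries. Two questions are open. What does going to each of these levels do to the barrier? And how high is the barrier at each one?

Energies are given in electronic energy at B3LYP-D3(BJ)/def2-SVP in the gas phase and a barrier is counted from the reactant at its lowest located minimum, unless something else is named.

I take the shifts one at a time. In electronic energy in the gas phase, the change from B3LYP-D3(BJ)/def2-SVP to B3LYP/6-31G(d)//B3LYP-D3(BJ)/def2-SVP moves the barrier, counted from the reactant at its lowest located minimum, by 0.3 kcal/mol: the two values count as about the same. Now the second level. In electronic energy in the gas phase, the change from B3LYP-D3(BJ)/def2-SVP to PBE0-D3(BJ)/def2-SVP//B3LYP-D3(BJ)/def2-SVP raises the barrier, counted from the reactant at its lowest located minimum, by 5.4 kcal/mol.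

Next come the heights themselves, in the same order of levels, starting from the level of the geometry. The barrier in electronic energy above the reactant at its lowest located minimum in the gas phase, always with the saddle point and the minima on both sides as optimised at B3LYP-D3(BJ)/def2-SVP, comes to 40.1 kcal/mol at B3LYP-D3(BJ)/def2-SVP, 40.4 kcal/mol at B3LYP/6-31G(d) and 45.5 kcal/mol at PBE0-D3(BJ)/def2-SVP.

One question remains. What lies between the two sides of the step, the ring on the left and the diene with carbon dioxide on the right? I start with a 7.7 kcal/mol reaction energy at B3LYP-D3(BJ)/def2-SVP in the gas phase, in electronic energy, between the separate, relaxed molecules of the two sides. Next I note a 4.3 kcal/mol reaction energy at B3LYP/6-31G(d)//B3LYP-D3(BJ)/def2-SVP in the gas phase, in electronic energy, between the separate, relaxed molecules of the two sides. The last value I write down is a 14.5 kcal/mol reaction energy at PBE0-D3(BJ)/def2-SVP//B3LYP-D3(BJ)/def2-SVP in the gas phase, in electronic energy, between the separate, relaxed molecules of the two sides.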